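What did the forecaster have in front of it? The structures, the list of bonds that change, the level and the medium. It had no computed number of any kind. I want to walk the same road, so I start with the drawings too.

The reactant is `COC[C@@H:2]1[O:5][O:7][O:1][CH2:8]1`. I read a five-membered ring with three oxygens in a row and two carbons. C2 carries the methoxymethyl group and is bonded to O5. C8 is the methylene end and is bonded to O1. O7 sits between O5 and O1. The products are `[O+:1]([O-:7])=[CH2:8]` and `COC[CH:2]=[O:5]`. I compare the two sides. C8-C2 breaks. O7-O5 breaks. C8-O1 rises to a double bond. O5-C2 rises to a double bond. The ring falls into two fragments, and no new bond appears between them.

Now the forecaster's reasoning. The forecaster reasoned that the two breaking bonds would go in one pericyclic event. It thought the transition state would simply be the stretched ring. The forecaster judged the oxygen-oxygen bond to be weak, so it expected the barrier to stay moderate. The methoxymethyl group was expected to change that barrier hardly at all. For the geometry, the forecaster pictured both breaking bonds as elongated but still partly present. It reasoned that the oxygen-oxygen bond should have progressed somewhat further, being the weaker one. The carbon-carbon separation was therefore expected to be the shorter of the two. With both bonds thought to be roughly midway, the forecaster concluded that the transition state should sit centrally on the path.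

That is the forecast. I move on to the calculation, geometry before energy.

I need starting lengths for the ring. The optimised minimum has C8-C2 measuring 1.54 Å at the reactant end of the path and O7-O5 measuring 1.46 Å. Then the saddle point, one bond at a time. The carbon-carbon bond comes out with C8-C2 measuring 1.90 Å at the transition state. On that distance, the forecast of 1.98 Å for C8-C2 was 0.08 Å too long, which counts as a hit. The peroxide bond is next, and the saddle point shows O7-O5 measuring 2.13 Å. The forecast of 2.08 Å for O7-O5 was 0.05 Å too short, which counts as a hit.

Lengths alone do not tell me how much bonding is left. I want bond orders, and I fix the meaning of the words: by bond order is meant the Wiberg bond order in the IAO basis, by charge the IAO charge, at B3LYP-D3(BJ)/def2-SVP. The breaking pair shows a C8-C2 bond order of 0.50 at the transition state and an O7-O5 bond order of 0.33. The pair that turns into double bonds shows a C8-O1 bond order of 1.21 and an O5-C2 bond order of 1.49. How far along is each breaking bond? C8-C2 stands at 49% of its change in bond order. O7-O5 stands at 65% of its change in bond order. I also want one figure for the pair: on average the two breaking bonds stand at 57% of their change in bond order. Where does that put the saddle point on the path? The blind forecast that the transition state would be central holds: the transition state is central.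

I check the charges on the two oxygens that part. O7 carries a charge of -0.05 e on O7 at the reactant end of the path and a charge of -0.23 e on O7 at the transition state. O5 carries a charge of -0.23 e on O5 at the reactant end of the path and a charge of -0.35 e on O5 at the transition state.

Now the energies. A convention comes before any of them: unless something else is named, an energy here is an electronic energy at PBE0-D3(BJ)/def2-SVP on geometries from B3LYP-D3(BJ)/def2-SVP in the gas phase, and a barrier is counted from the minimum at the reactant end of the path. What lies at the other end? The two minima are separated by a reaction energy of 5.1 kcal/mol in electronic energy between the minima at the two ends of the path at PBE0-D3(BJ)/def2-SVP//B3LYP-D3(BJ)/def2-SVP in the gas phase. Then the height of the climb, which is the question I kept for the end. Out of the ring, the calculation finds a barrier in electronic energy above the minimum at the reactant end of the path at PBE0-D3(BJ)/def2-SVP//B3LYP-D3(BJ)/def2-SVP in the gas phase that comes to 20.2 kcal/mol. Against this number, the blind forecast of 17.0 kcal/mol for the barrier in electronic energy above the minimum at the reactant end of the path at PBE0-D3(BJ)/def2-SVP//B3LYP-D3(BJ)/def2-SVP in the gas phase was 3.2 kcal/mol too low.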